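`O=C[C:9]1=[C:2](Cl)[CH2:5][O:6][C:7](=O)[CH2:3]1>>O=C[C:9]([C:2](Cl)=[CH2:5])=[CH2:3].O=[C:7]=[O:6]`

`O=[C:7]1[CH2:3][C:9](c2cccc(Cl)c2)=[C:2](Cl)[CH2:5][O:6]1>>O=[C:7]=[O:6].Clc1cccc([C:9](=[CH2:3])[C:2](Cl)=[CH2:5])c1`

Each of the two reactions drawn here, read from left to right, is a retro-hetero-Diels-Alder loss of carbon dioxide from a 3,6-dihydro-2-pyranone to a diene.

Common to the formyl member and the 3-chlorophenyl member is a six-membered ring of five carbon atoms and one oxygen atom. Going round it, C9 is double-bonded to C2, which carries a chlorine atom; C2 is joined to the methylene carbon C5, C5 to the ring oxygen O6, O6 to the carbonyl carbon C7, C7 to the methylene carbon C3, and C3 back to C9. The ring oxygen, C7 and the carbonyl oxygen on C7 make up a cyclic ester. In both members two bonds break, C3-C7 and C5-O6, and no bond forms between atoms that were apart. C3-C9 rises to a double bond, C2-C5 rises to a double bond, and C9-C2 drops to a single bond. O6-C7 rises to a double bond. The products are carbon dioxide, built from C7, O6 and the carbonyl oxygen, and a diene whose chain runs C3, C9, C2, C5, with the chlorine atom on C2. The one group that differs stands on C9: a formyl group in the formyl member, a 3-chlorophenyl group in the 3-chlorophenyl member. C9 is an end of neither breaking bond. It is a ring atom next to C3, and C3 is one end of C3-C7. The group stays on C9 in the diene.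

The numbers compared are barriers at B3LYP-D3(BJ)/def2-SVP in the gas phase; both members' barriers are counted from the reactant at its lowest located minimum; both kinds of energy rest on the geometries computed at B3LYP-D3(BJ)/def2-SVP, and the harmonic frequencies are computed there too; two barriers that lie 1.0 kcal/mol or less apart count as too close to call; zero-point-corrected means that the zero-point energy of the harmonic vibrations is added to the electronic energy. The formyl member's barrier stands at 47.2 kcal/mol and the 3-chlorophenyl member's at 39.4 kcal/mol in electronic energy, a gap of 7.8 kcal/mol with the 3-chlorophenyl member as the lower. For the formyl member the barrier in the zero-point-corrected energy is 44.5 kcal/mol, for the 3-chlorophenyl member it is 36.9 kcal/mol; the 3-chlorophenyl member's is the lower by 7.6 kcal/mol. The barriers move by -2.7 kcal/mol for the formyl member and by -2.5 kcal/mol for the 3-chlorophenyl member between electronic energy and the zero-point-corrected energy; the gap, the 3-chlorophenyl member's barrier less the formyl member's, goes from -7.8 kcal/mol to -7.6 kcal/mol: a move of 0.2 kcal/mol. Among 387 counted pairs that 306 reactions of the class form, by size, the median move is 2.5 kcal/mol for a barrier and 0.1 kcal/mol for a gap, and eight gaps of ten move by 0.4 kcal/mol or less; 267 of the pairs have a gap that is called in electronic energy: in the zero-point-corrected energy the order is kept in 257 of these, turned round in none and too close to call in 10; this pair is among those counted. Should a further pair of this class come up, the gap in the zero-point-corrected energy is estimated as the gap in electronic energy, plus or minus 0.4 kcal/mol in eight cases of ten; against a gap's 0.1 kcal/mol, a barrier's own median move is 2.5 kcal/mol: twice as much or more; none of these numbers says how accurate the harmonic treatment is. This pair's own move of the gap, 0.2 kcal/mol, lies within the 0.4 kcal/mol of eight in ten; the 3-chlorophenyl member has the lower barrier in electronic energy and in the zero-point-corrected energy alike: the order holds.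

How often such an estimate holds was counted on some computed cases of the class; for further cases it may hold less often.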